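`Fc1c(F)c(F)c([N:4]=[N+:8]=[N-:5])c(F)c1F.c1cc([C:7]#[CH:6])co1`

What happens to the barrier when the group on N4 of the azide is changed, and what changes along with it?

Let us begin with the drawing, with the partners `Fc1c(F)c(F)c([N:4]=[N+:8]=[N-:5])c(F)c1F` and `c1cc([C:7]#[CH:6])co1`. Here N4 carries a pentafluorophenyl ring, N8 stands in the middle of the azide and N5 at its free end. In the alkyne, C7 carries the furan ring and C6 carries a hydrogen. The reaction as drawn is `Fc1c(F)c(F)c([N:4]=[N+:8]=[N-:5])c(F)c1F.c1cc([C:7]#[CH:6])co1>>Fc1c(F)c(F)c(-[n:4]2[n:8][n:5][cH:6][c:7]2-c2ccoc2)c(F)c1F`. The new bonds are N4-C7 and N5-C6, and they close a five-membered triazole ring. All eight members share this alkyne and these two new bonds.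

What differs is the group bonded directly to N4. Three members put a benzene ring there: pentafluorophenyl, 3-chlorophenyl and 4-cyanophenyl. The vinyl member, `C=C[N:4]=[N+:8]=[N-:5]`, has a carbon-carbon double bond directly on N4. The other four put a saturated carbon on N4. In the ethyl member that carbon is a plain methylene, and in the isopropyl member, `CC(C)[N:4]=[N+:8]=[N-:5]`, it branches. In the allyl member it bears a vinyl end, and in the methoxymethyl member it bears an oxygen. In each product, N4 is bonded to C7, so the group on N4 stands next to the carbon bearing the furan ring.

The forecaster reasoned that the furan makes the alkyne electron-rich. It reasoned that groups pulling electron density from the azide should lower the barrier. The forecaster expected the barriers to rise from the pentafluorophenyl member through the 4-cyanophenyl member to the 3-chlorophenyl member. The vinyl member should come next, through conjugation with the azide. Among the groups bonded through a saturated carbon, the oxygen of methoxymethyl should give that member a slight edge. Allyl should come next, with ethyl just above it. Isopropyl should donate the most and push against the furan ring on C7, which was expected to give the highest barrier.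

Now to the calculation, and first its ground rules: the setting, unless another is named: electronic energy, ωB97M-V/def2-TZVP//B3LYP-D3(BJ)/def2-SVP, the gas phase, with a barrier measured from the separated molecules. As for the sequence of the eight, the blind forecast that the barriers would rise in the order the pentafluorophenyl member, the 4-cyanophenyl member, the 3-chlorophenyl member, the vinyl member, the methoxymethyl member, the allyl member, the ethyl member and the isopropyl member does not hold: in rising order of the barrier in electronic energy above the separated molecules at ωB97M-V/def2-TZVP//B3LYP-D3(BJ)/def2-SVP in the gas phase: the pentafluorophenyl member, 17.0 kcal/mol; the methoxymethyl member, 18.4 kcal/mol, and the 4-cyanophenyl member, 18.6 kcal/mol, and the 3-chlorophenyl member, 18.7 kcal/mol, and the allyl member, 18.9 kcal/mol, and the isopropyl member, 18.9 kcal/mol, and the ethyl member, 19.1 kcal/mol, about the same; the vinyl member, 20.2 kcal/mol. Across the series that amounts to a range of 3.2 kcal/mol between the lowest and the highest value of the barrier in electronic energy above the separated molecules at ωB97M-V/def2-TZVP//B3LYP-D3(BJ)/def2-SVP in the gas phase in the series.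

What about the atom that carries the group? By bond order is meant the Wiberg bond order in the IAO basis, by charge the IAO charge, at B3LYP-D3(BJ)/def2-SVP. Set side by side, in rising order of the charge on N4 at the reactant end of the path: the methoxymethyl member, -0.33 e; the allyl member, -0.30 e, and the ethyl member, -0.30 e, and the isopropyl member, -0.30 e, about the same; the vinyl member, -0.26 e, and the 3-chlorophenyl member, -0.25 e, and the 4-cyanophenyl member, -0.25 e, and the pentafluorophenyl member, -0.25 e, about the same. Across the series the barrier in electronic energy above the separated molecules at ωB97M-V/def2-TZVP//B3LYP-D3(BJ)/def2-SVP in the gas phase shows no usable straight-line relation with the charge on N4 at the reactant end of the path.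

How far along is the saddle point? The transition state is early in all eight members, and the two forming bonds have made 22% of their change in bond order on average at the transition state of the pentafluorophenyl member.

Next come the two forming bonds as distances. At the carbon bearing the furan ring, in rising order of the length of N4-C7 at the transition state: the ethyl member, 2.23 Å, and the isopropyl member, 2.23 Å, and the allyl member, 2.24 Å, and the methoxymethyl member, 2.24 Å, about the same; the vinyl member, 2.28 Å; the 3-chlorophenyl member, 2.33 Å, and the pentafluorophenyl member, 2.33 Å, and the 4-cyanophenyl member, 2.35 Å, about the same. At the terminal carbon, the members with a benzene ring on N4 give an N5-C6 distance of 2.05 Å at the transition state of the pentafluorophenyl member, an N5-C6 distance of 2.05 Å at the transition state of the 4-cyanophenyl member and an N5-C6 distance of 2.06 Å at the transition state of the 3-chlorophenyl member. The vinyl member comes with an N5-C6 distance of 2.09 Å at the transition state of the vinyl member, and the methoxymethyl member with an N5-C6 distance of 2.11 Å at the transition state of the methoxymethyl member. The hydrocarbon groups bonded through a saturated carbon give an N5-C6 distance of 2.12 Å at the transition state of the allyl member, an N5-C6 distance of 2.13 Å at the transition state of the isopropyl member and an N5-C6 distance of 2.13 Å at the transition state of the ethyl member.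

Does the N5-C6 distance at the transition state go along with the barrier?

Among the eight members, in six of the eight pairs that differ in both, the lower barrier in electronic energy above the separated molecules at ωB97M-V/def2-TZVP//B3LYP-D3(BJ)/def2-SVP in the gas phase goes with the shorter N5-C6 distance at the transition state, in the other two with the longer; in five further pairs the barrier differs though that distance does not.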